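`O=[C:4]1[CH:6]=[C:2](Cl)[C@@H:5]1F>>O=[C:4]=[CH:6]/[C:2](Cl)=[CH:5]/F`

`O=[C:4]1[CH:6]=[C:2](Cl)[C@@H:5]1Oc1ccccc1>>O=[C:4]=[CH:6]/[C:2](Cl)=[CH:5]/Oc1ccccc1`

Taken from left to right as drawn, each of the two reactions is an electrocyclic ring opening of a cyclobutenone to a vinylketene.

Same in both reactions, so I'll note it once: the left-hand side is a cyclobutenone, a single four-membered carbon ring, and the right-hand side is a vinylketene, an open chain. Reading the ring by labels: C4 is the carbonyl carbon, C2 bears the chlorine, and C5 bears the varied group, with C6 between C4 and C2. What's gone on the right: C4-C5 breaks, and that opens the ring. What's new on the right: C4-C6 rises to a double bond, which gives the ketene unit of oxygen, C4 and C6. C2-C5 also rises to a double bond. C6-C2 drops to a single bond. The chain on the right runs oxygen, C4, C6, C2, C5, and no atom pair is joined there that wasn't already joined on the left.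

The one change between the two: fluorine in the fluoro member, a phenoxy group in the phenoxy member, attached through its oxygen. On the left it sits on C5, an end of the bond that breaks. On the right it sits on the same atom, now an end of the C2-C5 double bond. The phenyl ring of the phenoxy member stands one oxygen away from C5.

Gas phase and electronic energy are common to the four reaction energies; one definition serves both members: right-hand side less left-hand side, taken between the reactant and the product, each at its lowest located minimum; two reaction energies within 1.0 kcal/mol of each other are too close to call; otherwise the more negative one is named as the lower; the four numbers rest on the structures optimised at B3LYP-D3(BJ)/def2-SVP.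

The reaction energies at B3LYP-D3(BJ)/def2-SVP are -3.4 kcal/mol (the fluoro member) and -3.6 kcal/mol (the phenoxy member), 0.2 kcal/mol from each other: no lower member is named.

At B3LYP-D3(BJ)/def2-TZVP the reaction energy of the fluoro member is -4.0 kcal/mol and that of the phenoxy member -5.5 kcal/mol: a difference of 1.5 kcal/mol, and the phenoxy member lies lower.

Subtracting the fluoro member's reaction energy from the phenoxy member's gives the energy of a formal exchange: the phenoxy member's reaction forwards, the fluoro member's backwards.

The step from B3LYP-D3(BJ)/def2-SVP to B3LYP-D3(BJ)/def2-TZVP changes the reaction energy of the fluoro member by -0.6 kcal/mol and that of the phenoxy member by -1.9 kcal/mol: the difference goes from -0.2 kcal/mol to -1.5 kcal/mol, a change of 1.3 kcal/mol.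

In this class, where 350 pairs of 307 reactions are counted, 0.7 kcal/mol is the median size of a difference's change, 1.9 kcal/mol that of a reaction energy's shift; in eight pairs out of ten the change is 1.4 kcal/mol or less; of 259 pairs with a lower member at B3LYP-D3(BJ)/def2-SVP, that member is still the lower at B3LYP-D3(BJ)/def2-TZVP in 220, the other one in none, and the call is too close in 39; this pair is one of the pairs counted for the class.

On a further pair from this class, carry the difference at B3LYP-D3(BJ)/def2-SVP over unchanged; eight times out of ten the difference at B3LYP-D3(BJ)/def2-TZVP lies within 1.4 kcal/mol of that; of the 259 ranked pairs the ranking survives in 220; one reaction energy alone shifts by 1.9 kcal/mol in the median, at least double the 0.7 kcal/mol of a difference; the 1.4 kcal/mol reflects how the differences scatter, not how accurate either level is.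

This pair's own difference changes by 1.3 kcal/mol between the two settings, within the rule's 1.4 kcal/mol; at B3LYP-D3(BJ)/def2-SVP no lower member can be named, while at B3LYP-D3(BJ)/def2-TZVP the phenoxy member lies lower.

How often such an estimate holds was counted on some computed cases of the class; for further cases it may hold less often.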